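`[H]/N=[CH:1]\[CH:5](C)C.N[OH:8]`

Take the bonds that have to be made and broken, C5-H8, C1-O8, O8-H8 and C5-C1, and look at them in the reaction as drawn: `[H]/N=[CH:1]\[CH:5](C)C.N[OH:8]>>C[CH2:5]C.[H]/N=[CH:1]\[O:8]N`. A carbon-hydrogen bond forms, a carbon-oxygen bond forms, a carbon-carbon bond breaks and a hydrogen-oxygen bond breaks: this step and the other members of its class, steps that start from two molecules, taken from a public data set and computed anew, share this pattern of bonds. Of a structure only the changing bonds, and which of them have an atom in common, decide on membership; 10 non-hydrogen atoms is the largest member's size. What are the two molecules you start from? One is an imine with a hydrogen on its nitrogen. Its carbon C1 carries that nitrogen through a double bond, and it also carries one hydrogen and C5. And what is C5? It is the central carbon of an isopropyl group, so it bears two methyl groups and one hydrogen besides its bond to C1. The other molecule is hydroxylamine, where O8 carries H8 and an amino nitrogen through single bonds. No formal charge is drawn on any atom, on either side of the arrow. Which atoms take part in the change? There are four: C1, C5, H8 and O8. At the saddle point, these reacting atoms form a ring of four atoms. What is new on the right? C5 now bears the former H8 in place of C1, and that fragment is propane. C1 now bears O8 in place of C5, and O8 links C1 to the amino nitrogen. Both barriers are electronic energies in the gas phase, counted from the separated molecules, on geometries from B3LYP-D3(BJ)/def2-SVP. 81.9 kcal/mol at M06-2X/def2-TZVP, 82.1 kcal/mol at ωB97M-V/def2-TZVP: this step's barrier moves by +0.2 kcal/mol between the two. That move has a median of -0.3 kcal/mol in its class (69 steps computed alike) and runs from -1.3 kcal/mol to +0.2 kcal/mol in eight of ten: this step lies at the upper edge of that span. The class's median move is small, -0.3 kcal/mol, so it is the allowance that counts; the barrier at ωB97M-V/def2-TZVP of a next step computed alike is estimated by its barrier at M06-2X/def2-TZVP with the class's median added, give or take 1.0 kcal/mol: it held in eight of ten or more of these steps. Taken as it is, this step's barrier at M06-2X/def2-TZVP misses the one at ωB97M-V/def2-TZVP by 0.2 kcal/mol; with the median added it reads 81.6 kcal/mol and misses by 0.5 kcal/mol: within the allowance; on this step the median added makes the miss larger, not smaller. The 69 steps counted include this step.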